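Start at the reactant end of the path, with the two molecules as drawn: `COC(=O)[N-:5][N+:1](C)=[CH2:6].c1coc(C[C:7]#[CH:8])n1>>COC(=O)[N:5]1[N:1](C)[CH2:6][C:7](Cc2ncco2)=[CH:8]1`. I read the drawing through, atom by atom, and ask of it what I ask of any reaction I plan to run.

In the left-hand molecule, N5 carries the negative charge and the methoxycarbonyl group. N1, next to it, carries the positive charge and a methyl group, and it is double-bonded to the methylene carbon C6. The other molecule has a five-membered ring holding one oxygen and one nitrogen. A methylene group joins that ring to C7, and C7 is triple-bonded to C8, which carries the lone alkyne hydrogen.

Now compare the right-hand side. Two new bonds form: C6-C7 and N5-C8. C6-N1 drops to a single bond, and C7-C8 drops to a double bond. The product has a second five-membered ring beside the one carried over. That new ring runs through N5, N1, C6, C7 and C8. The methoxycarbonyl group stays on N5, the methyl group stays on N1, and the side chain to the first ring stays on C7. The formal charges on N5 and N1 are gone from the drawing. Every atom on the left stands on the right, so nothing is lost as a by-product.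

As drawn, from left to right, this step is a 1,3-dipolar cycloaddition of an azomethine imine to an alkyne.

Now for numbers: what follows is electronic energy at B3LYP-D3(BJ)/def2-SVP in the gas phase, with each barrier counted from the complex of the two partners, wherever nothing else is named. For the bonds, by bond order is meant the Wiberg bond order in the IAO basis.

The atoms to watch on the climb are C6 and C7, and N5 and C8. At 26% of the stretch of the path in which the bonds change, the electronic energy at B3LYP-D3(BJ)/def2-SVP in the gas phase is 9.5 kcal/mol above the complex of the two partners, with C6-C7 at 2.48 Å (bond order 0.16), N5-C8 at 2.31 Å (0.18).

Where along that stretch does the transition state lie? The transition state is reached at 36% of the stretch of the path in which the bonds change.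

How high is that transition state? The climb comes out as a barrier of 10.5 kcal/mol at B3LYP-D3(BJ)/def2-SVP in the gas phase, in electronic energy, above the complex of the two partners, and beside it stands a barrier of 13.6 kcal/mol at ωB97M-V/def2-TZVP//B3LYP-D3(BJ)/def2-SVP in the gas phase, in electronic energy, above the complex of the two partners.

Is the transition state early or late? Early or late is judged here by the bond orders: on average the two forming bonds have come 26% of their way at the transition state (early under 40%, late over 60%), which makes it early; the place on the way, in per cent of the stretch, is a second measure. The path has a single stage.

Look again at C6-C7 and N5-C8, this time on the other side of the transition state. At 99% of the stretch of the path in which the bonds change, the electronic energy at B3LYP-D3(BJ)/def2-SVP in the gas phase is 44.6 kcal/mol below the complex of the two partners, with C6-C7 at 1.54 Å (bond order 0.97), N5-C8 at 1.52 Å (1.00).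

From the point at 99% of that stretch the energy has 15.0 kcal/mol yet to fall to the minimum at the product end of the path. The calculation gives a reaction energy of -59.6 kcal/mol at B3LYP-D3(BJ)/def2-SVP in the gas phase, in electronic energy, between the minima at the two ends of the path.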